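Student: Which bonds change in this step, and what can its barrier tell me about a further step of the same kind?

Tutor: Start with the groups on the reacting atoms in `C[C:7](=O)[N:1](C)/[CH:5]=[N:3]/c1ccncc1>>C[C:7](=O)[N:3](c1ccncc1)/[CH:5]=[N:1]/C`. The step drawn here, read from left to right, is a 1,3-shift of an acyl group between the two nitrogens of an amidine. In the reactant, N1 carries a methyl group, a single bond to C5 and the acetyl group, attached through its carbonyl carbon C7. Besides N1, C7 holds its oxygen and a methyl group. C5 bears one hydrogen and is joined by a double bond to N3. N3 carries a pyridine ring, attached through the ring carbon opposite the ring nitrogen. In the step, C7 passes from N1 to N3: C7-N3 forms and C7-N1 breaks. N1-C5 rises to a double bond, and C5-N3 drops to a single bond. In the reactant N1 is the amide nitrogen; in the product that role falls to N3, and N1 is the imine-type nitrogen. Reactant and product are isomers, and neither carries a formal charge.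

A barrier is counted from the reactant at its lowest located minimum; no structure was relaxed in a solvent model: each such model acts on the gas-phase geometries as they are; one level serves throughout, B3LYP-D3(BJ)/def2-SVP, and the energies are electronic. This step's barrier stands at 38.7 kcal/mol in the gas phase and at 38.0 kcal/mol in a conductor-like polarizable continuum model of toluene, a shift of -0.7 kcal/mol with the change of medium. Looking at all 86 counted steps of this class, the same change of medium shifts the barrier by -1.1 kcal/mol in the median, and by -2.0 kcal/mol to -0.4 kcal/mol in eight of ten; this step is one of the counted; it lies within that span. As for a further step of this class, take 1.1 kcal/mol off the value in the gas phase, and the result estimates that step's barrier in the conductor-like model of toluene, plus or minus 0.9 kcal/mol, the span's greatest distance from the median; the margin is as wide as the shift scatters in the class and says nothing of a model's accuracy; more than half of the median shift is margin here (0.9 kcal/mol of 1.1 kcal/mol): the direction carries to a further step, the size much less so. On the present step 38.7 kcal/mol less 1.1 kcal/mol comes out at 37.6 kcal/mol; the barrier computed in the conductor-like model of toluene is 38.0 kcal/mol, and that leaves 0.4 kcal/mol, inside the margin; had nothing been taken off, 0.7 kcal/mol would lie between the two.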